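The reaction as drawn is `Cl/[CH:3]=[CH:2]\[CH:6]=[CH2:8].FC(F)C[CH:9]=[O:1]>>FC(F)C[C@@H:9]1[C@@H:3](Cl)[CH:2]=[CH:6][CH2:8][O:1]1`. On the diene, C3 carries the chlorine atom and C8 is a plain methylene end. On the other partner, C9 is the aldehyde carbon and O1 the aldehyde oxygen; C9 bears a hydrogen and a methylene group, and that methylene group leads on to a carbon with two fluorine atoms. C3-C9 forms and C8-O1 forms, which closes a six-membered ring of C9, C3, C2, C6, C8 and O1. In the drawn product the chlorine atom on C3 and the side chain on C9 stand on neighbouring ring atoms. C3-C2 drops to a single bond, C6-C8 drops to a single bond, C9-O1 drops to a single bond, and C2-C6 rises to a double bond.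

As drawn, from left to right, this step is a hetero-Diels-Alder reaction of a diene with a heterodienophile.

The saddle point and the minima on both sides were optimised at B3LYP-D3(BJ)/def2-SVP in the gas phase, and every other level here is a single point on those structures. At the saddle point the reacting atoms form a ring of six atoms, and its shape is endo. How high is the barrier to this step? By how much does that number differ from level to level, and what becomes of the reaction energy?

Unless something else is named, an energy here is an electronic energy at B3LYP-D3(BJ)/def2-SVP in the gas phase and a barrier is counted from the separated molecules. The calculation places the step at a barrier of 23.9 kcal/mol in electronic energy above the separated molecules at B3LYP-D3(BJ)/def2-SVP in the gas phase. Beside it stands a -29.3 kcal/mol reaction energy in electronic energy between the separate, relaxed molecules of the two sides at B3LYP-D3(BJ)/def2-SVP in the gas phase.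

The first comparison leaves the dispersion term out. This single point gives a barrier of 33.2 kcal/mol in electronic energy above the separated molecules at B3LYP/def2-SVP//B3LYP-D3(BJ)/def2-SVP in the gas phase, and for the two sides a -22.2 kcal/mol reaction energy in electronic energy between the separate, relaxed molecules of the two sides at B3LYP/def2-SVP//B3LYP-D3(BJ)/def2-SVP in the gas phase. At B3LYP-D3(BJ)/def2-SVP, in electronic energy, the D3(BJ) dispersion term lowers the barrier, counted from the separated molecules, by 9.3 kcal/mol.

The second single point changes the basis set alone and keeps the dispersion term. It yields a barrier of 29.2 kcal/mol in electronic energy above the separated molecules at B3LYP-D3(BJ)/def2-TZVP//B3LYP-D3(BJ)/def2-SVP in the gas phase, paired with a -21.8 kcal/mol reaction energy in electronic energy between the separate, relaxed molecules of the two sides at B3LYP-D3(BJ)/def2-TZVP//B3LYP-D3(BJ)/def2-SVP in the gas phase. Set against B3LYP-D3(BJ)/def2-SVP, B3LYP-D3(BJ)/def2-TZVP//B3LYP-D3(BJ)/def2-SVP raises the barrier, counted from the separated molecules, by 5.3 kcal/mol; both barriers are in electronic energy in the gas phase.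

Three levels remain, each with a functional of its own, and the first of them keeps the basis set of the geometry. Here the step stands at a barrier of 22.7 kcal/mol in electronic energy above the separated molecules at PBE0-D3(BJ)/def2-SVP//B3LYP-D3(BJ)/def2-SVP in the gas phase, paired with a -37.0 kcal/mol reaction energy in electronic energy between the separate, relaxed molecules of the two sides at PBE0-D3(BJ)/def2-SVP//B3LYP-D3(BJ)/def2-SVP in the gas phase. Set against B3LYP-D3(BJ)/def2-SVP, PBE0-D3(BJ)/def2-SVP//B3LYP-D3(BJ)/def2-SVP lowers the barrier, counted from the separated molecules, by 1.2 kcal/mol; both barriers are in electronic energy in the gas phase.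

The next level brings a basis set of its own as well. Its single point gives a barrier of 28.9 kcal/mol in electronic energy above the separated molecules at M06-2X/6-311+G(d,p)//B3LYP-D3(BJ)/def2-SVP in the gas phase, along with a -31.6 kcal/mol reaction energy in electronic energy between the separate, relaxed molecules of the two sides at M06-2X/6-311+G(d,p)//B3LYP-D3(BJ)/def2-SVP in the gas phase. Set against B3LYP-D3(BJ)/def2-SVP, M06-2X/6-311+G(d,p)//B3LYP-D3(BJ)/def2-SVP raises the barrier, counted from the separated molecules, by 5.0 kcal/mol; both barriers are in electronic energy in the gas phase.

The last level uses the basis set met in the second single point. The calculation there has a barrier of 33.3 kcal/mol in electronic energy above the separated molecules at ωB97X-D/def2-TZVP//B3LYP-D3(BJ)/def2-SVP in the gas phase, and for the two sides a -27.0 kcal/mol reaction energy in electronic energy between the separate, relaxed molecules of the two sides at ωB97X-D/def2-TZVP//B3LYP-D3(BJ)/def2-SVP in the gas phase. Set against B3LYP-D3(BJ)/def2-SVP, ωB97X-D/def2-TZVP//B3LYP-D3(BJ)/def2-SVP raises the barrier, counted from the separated molecules, by 9.4 kcal/mol; both barriers are in electronic energy in the gas phase.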